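Notes to self, one step to keep straight. In `COC(=O)[C:6]#[N+:9][N-:5]C` the ester group sits on C6, N9 stands in the middle of the chain, and a methyl group sits on N5. In `c1ccc(C[C:4]#[CH:2])nc1` C2 is the alkyne end that carries a hydrogen, and C4 carries a methylene linked to a pyridine ring. The step as drawn is `COC(=O)[C:6]#[N+:9][N-:5]C.c1ccc(C[C:4]#[CH:2])nc1>>COC(=O)[c:6]1[n:9][n:5](C)[c:4](Cc2ccccn2)[cH:2]1`. C6-C2 forms and N5-C4 forms. The product `COC(=O)c1cc(Cc2ccccn2)n(C)n1` holds a pyrazole ring of five atoms. As drawn, from left to right, this step is a 1,3-dipolar cycloaddition of a nitrile imine to an alkyne.

Before any calculation, what should the climb look like? The forecaster reasoned that the ester group would make the carbon end electrophilic. It reasoned that C2 would carry the larger coefficient in the highest filled orbital of the alkyne and would pair with C6. The forecaster thought the linear dipole would need little distortion to reach a bent geometry. The forecaster inferred that the climb should stay low. For the overall energy, the forecaster reasoned that two pi bonds and a formal charge separation would be traded for two new sigma bonds and the pyrazole ring. It expected a very large payoff from that trade.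

Now the calculation. Energies are given in electronic energy at ωB97M-V/def2-TZVP//B3LYP-D3(BJ)/def2-SVP in the gas phase, unless something else is named, and a barrier is counted from the separated molecules. The step starts with a barrier in electronic energy above the separated molecules at ωB97M-V/def2-TZVP//B3LYP-D3(BJ)/def2-SVP in the gas phase that comes to 7.0 kcal/mol. The blind forecast of 12.0 kcal/mol for the barrier in electronic energy above the separated molecules at ωB97M-V/def2-TZVP//B3LYP-D3(BJ)/def2-SVP in the gas phase came out 5.0 kcal/mol too high.

Then the kinds of energy, one at a time. Adding zero-point energy gives a barrier in electronic energy with zero-point energy above the separated molecules at ωB97M-V/def2-TZVP//B3LYP-D3(BJ)/def2-SVP in the gas phase that comes to 7.7 kcal/mol. The enthalpy of activation is the enthalpy difference between the saddle point and the starting molecules, with zero-point and thermal energy added to the electronic energy. The calculation has a barrier in enthalpy above the separated molecules at ωB97M-V/def2-TZVP//B3LYP-D3(BJ)/def2-SVP in the gas phase that comes to 7.4 kcal/mol. Free energy brings a barrier in free energy (harmonic, 1 atm) above the separated molecules at ωB97M-V/def2-TZVP//B3LYP-D3(BJ)/def2-SVP in the gas phase that comes to 20.6 kcal/mol. Treating the low modes separately gives a barrier in free energy (low modes after Grimme, 1 atm) above the separated molecules at ωB97M-V/def2-TZVP//B3LYP-D3(BJ)/def2-SVP in the gas phase that comes to 21.6 kcal/mol. Changing the standard state gives a barrier in free energy (harmonic, 1 M) above the separated molecules at ωB97M-V/def2-TZVP//B3LYP-D3(BJ)/def2-SVP in the gas phase that comes to 18.7 kcal/mol. With both changes in place, the step shows a barrier in free energy (low modes after Grimme, 1 M) above the separated molecules at ωB97M-V/def2-TZVP//B3LYP-D3(BJ)/def2-SVP in the gas phase that comes to 19.7 kcal/mol.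

What about the starting point? The two partners also meet in a complex at the reactant end of the path. Counting from there, the step has a barrier in electronic energy above the complex of the two partners at ωB97M-V/def2-TZVP//B3LYP-D3(BJ)/def2-SVP in the gas phase that comes to 15.0 kcal/mol. The free-energy count from that zero shows a barrier in free energy (harmonic, 1 atm) above the complex of the two partners at ωB97M-V/def2-TZVP//B3LYP-D3(BJ)/def2-SVP in the gas phase that comes to 15.2 kcal/mol.

Last, where the step leads. The path closes on a reaction energy of -108.2 kcal/mol in electronic energy between the minima at the two ends of the path at ωB97M-V/def2-TZVP//B3LYP-D3(BJ)/def2-SVP in the gas phase. The geometry method gives a reaction energy of -104.2 kcal/mol in electronic energy between the minima at the two ends of the path at B3LYP-D3(BJ)/def2-SVP in the gas phase. The relaxed molecules show a reaction energy of -116.9 kcal/mol in electronic energy between the separate, relaxed molecules of the two sides at ωB97M-V/def2-TZVP//B3LYP-D3(BJ)/def2-SVP in the gas phase. The blind forecast of -80.0 kcal/mol for the reaction energy in electronic energy between the separate, relaxed molecules of the two sides at ωB97M-V/def2-TZVP//B3LYP-D3(BJ)/def2-SVP in the gas phase came out 36.9 kcal/mol too high.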